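`[CH:6]#[N+:2][NH-:4].C[C:8](C)=[CH2:7]`

The ring of reacting atoms at the saddle point of this step has five members, C6, N2, N4, C8 and C7, and every bond that changes lies inside it: `[CH:6]#[N+:2][NH-:4].C[C:8](C)=[CH2:7]>>C[C:8]1(C)[NH:4][N:2]=[CH:6][CH2:7]1`. Read the left side of the arrow one molecule at a time, as you would read any scheme. The molecule `[CH:6]#[N+:2][NH-:4]` is a chain of three heavy atoms, C6, N2 and N4. C6 is a terminal carbon that carries one hydrogen and is tied to N2 by a triple bond. N2 carries the formal positive charge and has no hydrogen. N4 carries the formal negative charge and one hydrogen, and a single line joins it to N2. Neither end of the chain bears any substituent beyond its one hydrogen. The other molecule, `C[C:8](C)=[CH2:7]`, is an alkene. Its C7 is a methylene end with two hydrogens, its C8 carries two methyl groups and no hydrogen, and a double bond joins the two. On the right of the arrow stands `C[C:8]1(C)[NH:4][N:2]=[CH:6][CH2:7]1`, a neutral five-membered ring with two adjacent nitrogens.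

The step drawn here, read from left to right, is a 1,3-dipolar cycloaddition of a nitrile imine to an alkene.

Now go through the scheme bond by bond. C6 of the chain meets the methylene end of the alkene, and the new bond C6-C7 forms. N4 meets the carbon with the two methyl groups, and the new bond N4-C8 forms. Two bonds form, and none breaks as drawn. C7-C8 drops to a single bond. C6-N2 drops to a double bond. The line between N2 and N4 is single on both sides of the arrow, and the formal charges on these two nitrogens are gone in the product. In the drawn product, C8 still holds both methyl groups and stands next to N4, which still has its hydrogen. C7 is a methylene group in the ring, between C8 and C6, and C6 still has its one hydrogen.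

How far have the two new bonds come when the path crosses its saddle point, and where does that place this step among its relatives?

Energies are electronic, at B3LYP-D3(BJ)/def2-SVP in the gas phase, counted from the complex of the two partners; how far a bond has come means the share made of its change in Wiberg bond order between the path's two ends. 11.1 kcal/mol up to the saddle point, -57.8 kcal/mol from end to end of the path. The saddle point in numbers: C6-C7 2.26 Å (bond order 0.28) and N4-C8 2.52 Å (bond order 0.18). There the two forming bonds have come 23% of their way on the mean; in its class, 273 steps computed alike, the median is 23% and eight of ten lie between 19% and 26%: this step lies inside that span. Of these steps the half with a reaction energy of -56.0 kcal/mol or under has its saddle points at a median of 22%, the other half at 25%: in this class the bonds have come less far at the saddle points of the more downhill steps; this step is of the more downhill half. Three classes computed alike, in the order of their median reaction energies, each with that median and with the median of how far the bonds have come at its saddle points: this step's own class, 273 steps: -56.0 kcal/mol, 23%; 36 steps of the kind a transfer of two hydrogens from an amine borane to an imine: -19.1 kcal/mol, 38%; 284 steps of the kind a four-electron ring opening of a 1-azetine: -6.2 kcal/mol, 46%. Eight of ten or more of the steps of this step's class keep within 4 points of its median; allow for as much on a next step of the class; less far the more downhill that next step is.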